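`C[CH2:3][OH:7].COC(=O)C[N:2]=[CH2:6]`

Look at the drawing, and you will see a methyl group on C3 and, on N2, a methylene carbon that bears a methyl ester group: `C[CH2:3][OH:7].COC(=O)C[N:2]=[CH2:6]>>C[CH:3]=[O:7].COC(=O)C[NH:2][CH3:6]`. The step drawn here, read from left to right, is an uncatalysed transfer of two hydrogens from an alcohol to an imine.

What do you have on the left? The alcohol is ethanol, in which C3 carries H3 and one further hydrogen, and O7 carries H7. Its partner is an imine, in which N2 is doubly bonded to C6, a methylene end with two hydrogens of its own.

And on the right? One product is acetaldehyde: C3 has one hydrogen left, and O7 has none. The other is a secondary amine, in which N2 has three single bonds, to the former H7, to C6 and to the ester-bearing carbon. C6 is now a methyl group on that nitrogen.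

Which bonds are new on the product side? They are H3-C6 and H7-N2. Which are gone? Those are H3-C3 and O7-H7. What becomes of the two heavy-atom bonds between them? C3-O7 rises to a double bond, and C6-N2 drops to a single bond.

The energies are electronic, in the gas phase; the geometries come from B3LYP-D3(BJ)/def2-SVP and stay the same at both levels; reaction energies are differences between the separate, relaxed molecules of the two sides. This step's reaction energy is -13.8 kcal/mol at B3LYP-D3(BJ)/def2-SVP and -12.1 kcal/mol at ωB97M-V/def2-TZVP, a shift of +1.7 kcal/mol. Within the class, over 188 counted steps, shifts run from +0.2 kcal/mol to +2.8 kcal/mol in eight cases of ten, with a median of +1.7 kcal/mol; this step is among those counted and lies inside that span. Given a further step of the class, the class's rule gives that step's reaction energy at ωB97M-V/def2-TZVP as the one at B3LYP-D3(BJ)/def2-SVP plus 1.7 kcal/mol, with a margin of 1.5 kcal/mol, as far as that span reaches from the median; the margin is on the shift between the two levels alone, not on how accurate either level is; 1.5 kcal/mol of margin on a median of 1.7 kcal/mol is more than half: what carries to a further step is the direction of the shift more than its size. On this step -13.8 kcal/mol plus 1.7 kcal/mol gives -12.1 kcal/mol, which is the value computed at ωB97M-V/def2-TZVP to the tenth; if the 1.7 kcal/mol is left out, the gap comes to 1.7 kcal/mol.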